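In `CN(C)C(=O)[CH:8]=[N+:4]=[N-:1].C[C:6]1=[CH:3]C1>>CN(C)C(=O)[C@@H:8]1[N:4]=[N:1][C@@H:3]2C[C@:6]12C`, two new bonds have to be made, C8-C6 and N1-C3, and C8-N4 drops to a single bond and C6-C3 drops to a single bond. No bond breaks outright as drawn: the atoms joined in each reactant remain joined in the product. N4-N1 is drawn as a double bond on both sides of the arrow, in the reactant between a positive N4 and a negative N1, and in the product as a plain nitrogen-nitrogen double bond.

The diazo compound `CN(C)C(=O)[CH:8]=[N+:4]=[N-:1]` holds C8, N4 and N1 in a row: C8 carries one hydrogen and the dimethylamide group, N4 bears the formal positive charge and N1 the formal negative charge. The other reactant, `C[C:6]1=[CH:3]C1`, is a three-membered ring with its double bond between C6 and C3; C6 carries the methyl group, C3 carries one hydrogen, and the third ring atom is a methylene carbon. The two ends of the three-atom row meet the two ends of that double bond. The pairing as drawn is specific: the carbon end C8 goes to C6, the methyl-bearing carbon, and the nitrogen end N1 goes to C3, the carbon with the hydrogen.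

At the saddle point the reacting atoms C8, N4, N1, C3 and C6 form a ring of five atoms, and in that transition state the amide carbonyl group is s-trans to the reacting C8-N4 double bond.

The product `CN(C)C(=O)[C@@H:8]1[N:4]=[N:1][C@@H:3]2C[C@@:6]21C` has no formal charges as drawn. Its five-membered ring runs through C8, N4, N1, C3 and C6, and it shares the C6-C3 bond with the three-membered ring of the alkene. C6 is now bonded to four carbons: C8, C3, the methyl carbon and the methylene carbon. C8 keeps its hydrogen and the dimethylamide group, and the configuration is drawn as defined at C8, C3 and C6.

Each number in a solvent rests on single points at the gas-phase geometries, in electronic energy at B3LYP-D3(BJ)/def2-SVP, and is set against the gas phase; the barrier is counted from the complex of the two partners; up to 0.5 kcal/mol counts as about the same. The calculation gives the step a barrier of 15.7 kcal/mol in the gas phase. In the conductor-like model acetonitrile raises the barrier by 0.1 kcal/mol and toluene raises it by 0.1 kcal/mol: both count as about the same as in the gas phase. In SMD acetonitrile raises the barrier by 0.2 kcal/mol and toluene raises it by 0.4 kcal/mol: both count as about the same as in the gas phase. The conductor-like model and SMD lie within 0.5 kcal/mol of each other in the barrier, for each solvent. The charges are IAO charges. The labelled atoms are the diazo carbon C8, the two nitrogens N4 and N1, and the alkene carbons C6 and C3; at them C8-C6 and N1-C3 form, C8-N4 and C6-C3 drop to single bonds, and N4-N1 is drawn double on both sides. The labelled atoms bear 0.25 e less charge, whatever its sign, at the transition state than at the reactant end of the path. Of every 100 steps computed alike whose labelled atoms bear over 0.10 e less charge, signs aside, at the transition state, acetonitrile in the conductor-like model lowers the barrier in 31, leaves it about the same in 36 and raises it in 33: this step is one of the 36 with about the same barrier; in SMD acetonitrile leaves this step's barrier about the same.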